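In the open-chain diene of `C[C:2](C)=[CH:7]/[C:6](C)=[CH:4]\C>>C[C:2]1(C)[CH:7]=[C:6](C)[C@H:4]1C`, two methyl groups sit on C2, one methyl group and no hydrogen on C6, a methyl group and a hydrogen on C4, and a lone hydrogen on C7. A carbon-carbon bond forms, a carbon-carbon single bond becomes a double bond and two carbon-carbon double bonds become single bonds: this step and the other members of its class, steps that start from one molecule, taken from a public data set and computed anew, share this pattern of bonds. The class takes in which changing bonds share an atom and leaves out all else in a structure; in size the members go up to 10 non-hydrogen atoms. The reactant is a neutral hydrocarbon of eight carbon atoms, and its two double bonds, C2-C7 and C6-C4, are linked through the single bond C6-C7. C2 and C4 stand at the two ends of this four-carbon run. The drawing fixes the geometry of the C6-C4 double bond: the methyl group on C4 lies on the same side as C7. Between the two ends C2-C4 forms, C2-C7 drops to a single bond, C6-C4 drops to a single bond, and C6-C7 rises to a double bond. At the saddle point these reacting atoms form a ring of four atoms. The product is a cyclobutene: C2 is now a ring carbon bearing two methyl groups, C4 has become a stereocentre with a hydrogen and a methyl group, drawn in one configuration, and the ring double bond carries the methyl group of C6 and the hydrogen of C7. Electronic energies in the gas phase, barriers from the minimum at the reactant end of the path; both levels on geometries from B3LYP-D3(BJ)/def2-SVP. This step's barrier is 52.6 kcal/mol at M06-2X/def2-TZVP and 51.0 kcal/mol at ωB97M-V/def2-TZVP: it moves by -1.6 kcal/mol. Among the 388 steps of its class computed alike the median move is -1.5 kcal/mol; between -1.9 kcal/mol and -1.1 kcal/mol lie eight of ten: this step lies inside that span. A next step of this class computed alike: its barrier at M06-2X/def2-TZVP plus the class's median, give or take 0.4 kcal/mol, is what to expect at ωB97M-V/def2-TZVP: it held in eight of ten or more of these steps. If nothing is added, this step's barrier at M06-2X/def2-TZVP is 1.6 kcal/mol off the one at ωB97M-V/def2-TZVP; once the median is added the distance is 0.1 kcal/mol (the sum: 51.1 kcal/mol): within the allowance. This step is one of the 388 steps counted.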